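Before I look at any energy, I read the drawing as I would read a scheme on a colleague's slide. `C[N-:6][N+:9]#[C:5]c1cccc(C#N)c1.FC(F)(F)[C:7]#[N:3]>>C[n:6]1[n:9][c:5](-c2cccc(C#N)c2)[n:3][c:7]1C(F)(F)F` On the left-hand molecule, N6 carries a methyl group and the formal negative charge, and its neighbour N9 carries the formal positive charge. C5 carries a phenyl ring with a cyano group in the meta position. On the partner, C7 carries a trifluoromethyl group and is triple-bonded to N3, which has no other substituent.

As drawn, from left to right, this step is a 1,3-dipolar cycloaddition of a nitrile imine to a cyano group.

Two bonds form: C5-N3 and N6-C7. The product carries a five-membered ring made of three nitrogens and two carbons, and the methyl, aryl and trifluoromethyl groups all stay on it. The cyano group on the phenyl ring stands untouched in the drawing.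

How high is the pass on the way to that ring? And when somebody quotes me "the barrier", which number is it? Does it stay put when the method changes, or when a solvent is added?

To start with the terms: the level is ωB97M-V/def2-TZVP//B3LYP-D3(BJ)/def2-SVP in the gas phase, the energies are given in electronic energy and a barrier is counted from the complex of the two partners, unless something else is named. On those terms the calculation finds a 5.7 kcal/mol barrier above the complex of the two partners, in electronic energy at ωB97M-V/def2-TZVP//B3LYP-D3(BJ)/def2-SVP in the gas phase.

Now I keep the structures and change only the method used for the energy. One set of structures, the saddle point and the minima on both sides as optimised at B3LYP-D3(BJ)/def2-SVP, gives a barrier in electronic energy above the complex of the two partners in the gas phase of 4.6 kcal/mol at B3LYP-D3(BJ)/def2-SVP, 7.1 kcal/mol at M06-2X/def2-TZVP, 6.2 kcal/mol at ωB97X-D/6-311+G(d,p), 7.1 kcal/mol at ωB97X-D/def2-TZVP and 5.7 kcal/mol at ωB97M-V/def2-TZVP.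

Each of these can be held against the number from the method that built the geometries. In electronic energy in the gas phase, the change from B3LYP-D3(BJ)/def2-SVP to M06-2X/def2-TZVP//B3LYP-D3(BJ)/def2-SVP raises the barrier, counted from the complex of the two partners, by 2.5 kcal/mol. Next, in electronic energy in the gas phase, the change from B3LYP-D3(BJ)/def2-SVP to ωB97X-D/6-311+G(d,p)//B3LYP-D3(BJ)/def2-SVP raises the barrier, counted from the complex of the two partners, by 1.6 kcal/mol. And in electronic energy in the gas phase, the change from B3LYP-D3(BJ)/def2-SVP to ωB97X-D/def2-TZVP//B3LYP-D3(BJ)/def2-SVP raises the barrier, counted from the complex of the two partners, by 2.5 kcal/mol.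

Anyone who picks solvents for a living asks the next question: does a solvent around the pair move the pass? Two solvents were tried, each with two continuum models. Going from the gas phase to a conductor-like polarizable continuum model of toluene at B3LYP-D3(BJ)/def2-SVP, in electronic energy, moves the barrier, counted from the complex of the two partners, by 0.3 kcal/mol: the two values count as about the same. With the other model, going from the gas phase to the SMD (solvation model based on density) continuum model of toluene at B3LYP-D3(BJ)/def2-SVP, in electronic energy, moves the barrier, counted from the complex of the two partners, by 0.1 kcal/mol: the two values count as about the same. For the second solvent, going from the gas phase to a conductor-like polarizable continuum model of acetonitrile at B3LYP-D3(BJ)/def2-SVP, in electronic energy, moves the barrier, counted from the complex of the two partners, by 0.6 kcal/mol: the two values count as about the same. With its other model, going from the gas phase to the SMD (solvation model based on density) continuum model of acetonitrile at B3LYP-D3(BJ)/def2-SVP, in electronic energy, moves the barrier, counted from the complex of the two partners, by 0.7 kcal/mol: the two values count as about the same.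

That leaves the far side of the pass, where the ring has closed. This step has a reaction energy of -86.8 kcal/mol between the minima at the two ends of the path, in electronic energy at B3LYP-D3(BJ)/def2-SVP in the gas phase. It also has a reaction energy of -92.6 kcal/mol between the minima at the two ends of the path, in electronic energy at ωB97M-V/def2-TZVP//B3LYP-D3(BJ)/def2-SVP in the gas phase.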